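The question is which bonds change in the step `c12c(S(=O)(=O)C[C@]1([OH:6])C)cc(C(N=C(N)N)=O)c(c2)C.[n+:3]1(ccc(N(C)C)cc1)[C:1](=O)C.C(=O)([O-:8])C>>C[C@@]1([O:6][C:1](C)=O)CS(=O)(=O)c2c1cc(C)c(c2)C(=O)N=C(N)N.C(=O)([OH:8])C.CN(c1cc[n:3]cc1)C`, and how high its barrier is.

O6 is the hydroxyl oxygen of the substrate and carries H6. The carbon bearing O6 also bears a methyl group and a methylene group, and it is bonded to the benzene ring. That methylene group stands next to the sulfonyl group. The substrate has a five-membered ring, fused to the benzene ring, that contains the sulfonyl group. C1 is the carbonyl carbon of the acetyl group in the acetyl dimethylaminopyridinium, and it is bonded to N3, the ring nitrogen with the formal positive charge. The dimethylamino group stands para to N3. O8 is the oxygen of the acetate with the formal negative charge.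

Reading across the arrow, O6-C1 forms and H6-O8 forms, while C1-N3 breaks and O6-H6 breaks. The change drawn is an acyl transfer from an acyl pyridinium ion to an alcohol, with a carboxylate taking the proton.

This leaves two matters open: which of O6 and O8 stands nearer to H6 at the saddle, and what distances surround C1 there? The optimised structures give O6-H6 at 1.02 Å at the path's reactant end and an O6-H6 distance of 1.45 Å in the transition structure. On the acetate side the computation finds H6-O8 of length 1.05 Å at the saddle and an H6-O8 distance of 0.99 Å in the path's last minimum. Around C1, the computed structures have C1-N3 at 1.46 Å at the start of the path and a C1-N3 distance of 1.53 Å in the transition structure. On the side of O6 stand an O6-C1 distance of 2.09 Å at the transition state and an O6-C1 distance of 1.35 Å in the path's last minimum.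

For the next question, GFN2-xTB supplied the bond orders, of Wiberg's kind. How far has each bond changed at the transition state? Around C1 the computation returns a bond order of 0.27 for O6-C1 in the transition state and a bond order of 0.82 for C1-N3. Around H6 it has a bond order of 0.18 for O6-H6 and a bond order of 0.65 for H6-O8.

What remains is the energy of the step.

Both geometries and energies rest on the neural network potential OrbMol v2. The potential imitates ωB97M-V with def2-TZVPD. Electronic energies were corrected by a small network taught on similar steps at the potential's target DFT level.

In what remains, the zero is the reactant-side minimum, with gas-phase electronic energy; at the start of the path the molecules lie together as one complex.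

How large is the barrier? The calculation shows a barrier that comes to 16.4 kcal/mol. And what is the balance across the whole step? That comes out as an energy change of -9.7 kcal/mol between the path's two minima, where the products remain together as one complex. The barrier starts from one arrangement and conformer of the partners, and a lower one may exist. Electronic energies include no zero-point energy, and a hydrogen moves in this step. Not drawn is a hydrogen bond at the end, from the former H6 to a sulfonyl oxygen (four bonds from O6). At the end of this path the pyridine has left the carbon; a shallow tetrahedral adduct on the way is not ruled out at the reference level.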